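Which bonds change when this bicyclic compound gives off carbon dioxide, and what is left behind?

Start with what the drawing shows at the reacting atoms: `COC(=O)[C:7]1=[CH:11][C@H:4]2[C:10](=O)[O:2][C@@H:6]1[C:9](C)=[C:8]2C(F)(F)F>>COC(=O)[c:7]1[cH:11][cH:4][c:8](C(F)(F)F)[c:9](C)[cH:6]1.O=[C:10]=[O:2]`.

As drawn, from left to right, this step is a retro-Diels-Alder loss of carbon dioxide from the bicyclic adduct of a 2-pyrone and an alkyne.

The reactant has two bridgehead carbons, C4 and C6, and each bears one hydrogen. Three bridges of two atoms join them, and every ring of the bicycle has six atoms. One bridge is made of C11 and C7, joined by a double bond: C11 bears a hydrogen and is attached to C4, while C7 bears the methyl ester group and is attached to C6. Another bridge is made of C8 and C9, also joined by a double bond: C8 bears the trifluoromethyl group and is attached to C4, while C9 bears a methyl group and is attached to C6. The remaining bridge is the lactone: C10, a carbonyl carbon, is attached to C4, and the ring oxygen O2 is attached to C6.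

Read from the bridgeheads, C4 has the hydrogen-bearing C11 and the trifluoromethyl-bearing C8 as neighbours. C6 has the ester-bearing C7 and the methyl-bearing C9.

Two bonds break, and both tie the lactone bridge to the bridgeheads: C4-C10 and C6-O2. O2-C10 rises to a double bond, and the freed bridge is carbon dioxide, with C10 bearing its two oxygens by double bonds.

In the carbocycle, C4-C11, C4-C8, C7-C6 and C6-C9 gain double-bond character. The double bonds C11-C7 and C8-C9 of the reactant drop in order. What is new is a benzene ring, with the ester group on C7, the trifluoromethyl group on C8, the methyl group on C9, and a hydrogen on each of C4, C6 and C11.

Both barriers count from the reactant at its lowest located minimum, at B3LYP-D3(BJ)/def2-SVP, with geometries and harmonic frequencies of that level, as an ideal gas at 298.15 K and 1 atm; in this class one molecule passes through the saddle point. The Gibbs free energy of activation is the electronic barrier plus the changes in zero-point energy and thermal enthalpy, plus the entropy term, which is minus the temperature times the change in entropy. A correction of -2.4 kcal/mol leads from 17.1 kcal/mol in electronic energy to 14.7 kcal/mol in free energy. The entropy term alone comes to -0.6 kcal/mol: a single molecule keeps its translation and nearly all its rotation on the way to the saddle point. Four in five of 163 counted reactions of the class show a correction from -2.2 kcal/mol to -1.5 kcal/mol, median -1.9 kcal/mol; here it lies under that range. Among these reactions a correction of -1.9 kcal/mol brought the electronic barrier to the one in free energy, within a margin of 0.4 kcal/mol, in at least four cases in five. What the median correction gives here, 15.2 kcal/mol, misses the computed 14.7 kcal/mol by 0.5 kcal/mol: outside the margin.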